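Let us begin with what stands on the board: `CC[N+:3](=[CH2:9])[O-:2]` and `C/[CH:6]=[CH:4]/C(F)(F)F`. One of these molecules has an ethyl group on N3 and a methylene end at C9, with no substituent on that carbon. The other has a methyl group on C6 and a trifluoromethyl group on C4. We draw the step as `CC[N+:3](=[CH2:9])[O-:2].C/[CH:6]=[CH:4]/C(F)(F)F>>CC[N:3]1[CH2:9][C@@H:6](C)[C@H:4](C(F)(F)F)[O:2]1`. Reading across the arrow, C9-C6 forms and O2-C4 forms, while C9-N3 and C6-C4 each drop to a single bond. The product `CCN1C[C@@H](C)[C@H](C(F)(F)F)O1` has a five-membered ring.

Now we make our one change. In the methyl member the partner is `C/[CH:6]=[CH:4]/C`, with a methyl group on C4 where the other member has its trifluoromethyl group. The group we vary therefore stands directly on a carbon that takes on a new bond. The methyl group on C6 and the whole of the other molecule stay as they are.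

What would we expect from the drawings alone? The forecaster reasoned that the step would hang mainly on how low the empty orbital of the alkene lay. It reasoned that a methyl group on C4 would push that orbital up slightly. The forecaster expected a trifluoromethyl group on C4 to pull the orbital down and to polarise the double bond. It argued that both forming bonds would then profit from that polarisation, but this is probably mistaken, since the polarisation should make C6 the electrophilic end of the alkene, while the nucleophilic O2 bonds to C4. The forecaster concluded that the trifluoromethyl member would have the lower barrier, and it guessed a figure for the gap.

The setting, unless another is named: electronic energy, ωB97M-V/def2-TZVP//B3LYP-D3(BJ)/def2-SVP, the gas phase, with a barrier measured from the separated molecules. On the direction of the effect, the blind forecast that the trifluoromethyl member would have the lower barrier holds: the barrier in electronic energy above the separated molecules at ωB97M-V/def2-TZVP//B3LYP-D3(BJ)/def2-SVP in the gas phase for the methyl member, 13.8 kcal/mol, is higher than that for the trifluoromethyl member, 12.6 kcal/mol. The blind forecast of 3.0 kcal/mol for the gap by which the trifluoromethyl member would lie below the other, both barriers taken in electronic energy above the separated molecules at ωB97M-V/def2-TZVP//B3LYP-D3(BJ)/def2-SVP in the gas phase, came out 1.8 kcal/mol too large, which counts as a hit. Read across the pair, the barrier in electronic energy above the separated molecules at ωB97M-V/def2-TZVP//B3LYP-D3(BJ)/def2-SVP in the gas phase of the trifluoromethyl member lies 1.2 kcal/mol below that of the methyl member.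

Let us turn to the two transition states. By bond order is meant the Wiberg bond order in the IAO basis, by charge the IAO charge, at B3LYP-D3(BJ)/def2-SVP. In the calculation, the transition state is early in both members. We go straight to C4, the carbon that carries the group we changed. The charge on C4 at the transition state of the methyl member, -0.07 e, is more positive than that at the transition state of the trifluoromethyl member, -0.16 e. Its partner in the new bond is O2, so we look there next. The charge on O2 at the transition state of the trifluoromethyl member, -0.42 e, is more positive than that at the transition state of the methyl member, -0.46 e. That leaves the other new bond, C9-C6, and the overall picture of the two bonds. The two members are about the same in the mean share of their change in bond order that the two forming bonds have made, the charge on C9, the charge on C6 and the synchronicity, all at the transition state. Now we move on to the finished ring. For the whole step, the reaction energy in electronic energy between the separate, relaxed molecules of the two sides at ωB97M-V/def2-TZVP//B3LYP-D3(BJ)/def2-SVP in the gas phase for the methyl member, -35.7 kcal/mol, and that for the trifluoromethyl member, -35.0 kcal/mol, are about the same. Back at the barrier, the barrier in electronic energy above the separated molecules at B3LYP-D3(BJ)/def2-SVP in the gas phase for the methyl member, 8.3 kcal/mol, is higher than that for the trifluoromethyl member, 6.6 kcal/mol.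

Does the charge on O2 at the transition state go along with the barrier here?

In this pair the lower barrier in electronic energy above the separated molecules at ωB97M-V/def2-TZVP//B3LYP-D3(BJ)/def2-SVP in the gas phase goes with the less negative charge on O2 at the transition state.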